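Take the step `CS(=O)(=O)[N:1]=[N+:8]=[N-:2].C/[CH:9]=[CH:6]\C>>CS(=O)(=O)[N:1]1[N:8]=[N:2][C@H:6](C)[C@@H:9]1C`. Two bonds have to be made: N1-C9 forms and N2-C6 forms. No drawn bond is lost outright, yet C9-C6 drops to a single bond and N1-N8 drops to a single bond. N1 carries the methanesulfonyl group, N2 is the terminal nitrogen of the azide chain, and N8 stands between them; C6 and C9 each carry a methyl group. The new ring holds five atoms: N1, N8, N2, C6 and C9. As drawn, from left to right, this step is a 1,3-dipolar cycloaddition of an azide to an alkene.

The saddle point of this step is one structure, yet its barrier can be quoted as several numbers. How high is it? From which starting point is it counted? What happens to the figure when the same structures go to another level of theory? And where does the step end?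

The setting, unless another is named: electronic energy, ωB97M-V/def2-TZVP//B3LYP-D3(BJ)/def2-SVP, the gas phase, with a barrier measured from the separated molecules. The azide and the alkene face an 18.0 kcal/mol barrier at ωB97M-V/def2-TZVP//B3LYP-D3(BJ)/def2-SVP in the gas phase, in electronic energy, above the separated molecules.

Now the starting point. The two partners can also lie against each other while the new bonds are still unmade. That starting point comes with a 22.5 kcal/mol barrier at ωB97M-V/def2-TZVP//B3LYP-D3(BJ)/def2-SVP in the gas phase, in electronic energy, above the complex of the two partners. How far apart do the two zeros lie? Counted from the complex of the two partners the barrier in electronic energy at B3LYP-D3(BJ)/def2-SVP in the gas phase is 7.8 kcal/mol higher than counted from the separated molecules. The depth of the complex is no sharp number here: in a double-zeta basis close partners borrow each other's basis functions, and that lowers both the complex and the transition state by a few kcal/mol against the separated molecules.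

The level of theory comes next, and the question is what each method makes of one saddle point. Keeping the structures of the saddle point and of the minima on both sides as B3LYP-D3(BJ)/def2-SVP gave them, the barrier in electronic energy above the separated molecules in the gas phase is 10.9 kcal/mol at B3LYP-D3(BJ)/def2-SVP, 15.2 kcal/mol at B3LYP-D3(BJ)/def2-TZVP, 11.5 kcal/mol at PBE0-D3(BJ)/def2-SVP and 18.0 kcal/mol at ωB97M-V/def2-TZVP. Each figure can be held against the level that produced the geometries. For one of them, in electronic energy in the gas phase, the change from B3LYP-D3(BJ)/def2-SVP to B3LYP-D3(BJ)/def2-TZVP//B3LYP-D3(BJ)/def2-SVP raises the barrier, counted from the separated molecules, by 4.3 kcal/mol. For another, in electronic energy in the gas phase, the change from B3LYP-D3(BJ)/def2-SVP to PBE0-D3(BJ)/def2-SVP//B3LYP-D3(BJ)/def2-SVP moves the barrier, counted from the separated molecules, by 0.6 kcal/mol: the two values count as about the same.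

The product end of the path remains. The ring closure comes with a -22.5 kcal/mol reaction energy at B3LYP-D3(BJ)/def2-SVP in the gas phase, in electronic energy, between the minima at the two ends of the path. The step also has a -28.0 kcal/mol reaction energy at ωB97M-V/def2-TZVP//B3LYP-D3(BJ)/def2-SVP in the gas phase, in electronic energy, between the minima at the two ends of the path.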